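Exam question: how high is the barrier of the step `CS(=O)(=O)[N:9]=[N+:3]=[N-:2].Brc1ccc(C[C:6]#[CH:4])cc1>>CS(=O)(=O)[n:9]1[n:3][n:2][cH:4][c:6]1Cc1ccc(Br)cc1`, and on what does the quoted number depend?

In the azide, N9 carries the methanesulfonyl group, N3 stands in the middle and N2 is the free end. In the alkyne, C4 is the terminal carbon with its hydrogen, and C6 carries the methylene group that links it to the bromophenyl ring. Two bonds form, N9-C6 and N2-C4. The product holds a five-membered ring of three nitrogens and two carbons.

As drawn, from left to right, this step is a 1,3-dipolar cycloaddition of an azide to an alkyne.

From the structures one would expect the methanesulfonyl group to make the azide a more reactive partner than a plain alkyl azide. The forecaster expected a penalty from the sulfonyl nitrogen coming next to the carbon with the benzyl group. The forecaster judged that these two effects would roughly offset. For the energy of the whole step, the forecaster reasoned that two pi bonds would be traded for two new sigma bonds. It expected the closed ring to add stabilization beyond that. The forecaster thought the sulfonyl group on the ring would reduce this gain slightly.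

For everything that comes next, energies are given in electronic energy at ωB97M-V/def2-TZVP//B3LYP-D3(BJ)/def2-SVP in the gas phase, unless something else is named, and a barrier is counted from the separated molecules. The calculation gives a barrier of 14.9 kcal/mol in electronic energy above the separated molecules at ωB97M-V/def2-TZVP//B3LYP-D3(BJ)/def2-SVP in the gas phase. Concerning the height of the climb, the blind forecast of 23.0 kcal/mol for the barrier in electronic energy above the separated molecules at ωB97M-V/def2-TZVP//B3LYP-D3(BJ)/def2-SVP in the gas phase was 8.1 kcal/mol too high.

The first thing to vary is the starting point of the count. The two partners also form a complex, and this minimum at the reactant end of the path is a second zero. The same saddle point then carries a barrier of 23.4 kcal/mol in electronic energy above the complex of the two partners at ωB97M-V/def2-TZVP//B3LYP-D3(BJ)/def2-SVP in the gas phase. The gap between the two zeros comes next. Counted from the complex of the two partners the barrier in electronic energy at B3LYP-D3(BJ)/def2-SVP in the gas phase is 12.1 kcal/mol higher than counted from the separated molecules. One caution: in a basis of this size each partner borrows the other's basis functions once the two are close, which lowers the complex and the transition state by a few kcal/mol against the separated molecules (basis-set superposition).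

The second thing to vary is the level of theory, with the geometries kept. With the saddle point and the minima on both sides kept as optimised at B3LYP-D3(BJ)/def2-SVP, the barrier in electronic energy above the separated molecules in the gas phase comes to 7.1 kcal/mol at B3LYP-D3(BJ)/def2-SVP, 12.4 kcal/mol at B3LYP-D3(BJ)/def2-TZVP, 18.1 kcal/mol at M06-2X/def2-TZVP, 12.2 kcal/mol at PBE0-D3(BJ)/def2-TZVP and 14.9 kcal/mol at ωB97M-V/def2-TZVP. Each shift is now taken against the level of the geometries. The first keeps the functional: in electronic energy in the gas phase, the change from B3LYP-D3(BJ)/def2-SVP to B3LYP-D3(BJ)/def2-TZVP//B3LYP-D3(BJ)/def2-SVP raises the barrier, counted from the separated molecules, by 5.3 kcal/mol. A change of functional comes next: in electronic energy in the gas phase, the change from B3LYP-D3(BJ)/def2-SVP to PBE0-D3(BJ)/def2-TZVP//B3LYP-D3(BJ)/def2-SVP raises the barrier, counted from the separated molecules, by 5.1 kcal/mol. The remaining comparison is this: in electronic energy in the gas phase, the change from B3LYP-D3(BJ)/def2-SVP to M06-2X/def2-TZVP//B3LYP-D3(BJ)/def2-SVP raises the barrier, counted from the separated molecules, by 11.0 kcal/mol.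

Where the step leads is the last part of the answer. The path has a -59.4 kcal/mol reaction energy in electronic energy between the minima at the two ends of the path at B3LYP-D3(BJ)/def2-SVP in the gas phase. The step shows a -59.8 kcal/mol reaction energy in electronic energy between the minima at the two ends of the path at ωB97M-V/def2-TZVP//B3LYP-D3(BJ)/def2-SVP in the gas phase. It also has a -68.3 kcal/mol reaction energy in electronic energy between the separate, relaxed molecules of the two sides at ωB97M-V/def2-TZVP//B3LYP-D3(BJ)/def2-SVP in the gas phase. The blind forecast of -52.0 kcal/mol for the reaction energy in electronic energy between the separate, relaxed molecules of the two sides at ωB97M-V/def2-TZVP//B3LYP-D3(BJ)/def2-SVP in the gas phase was 16.3 kcal/mol too high.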